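Which bonds does the step `c1coc([C:1]([O:8][CH2:2][CH:3]=[CH2:6])=[S:4])c1>>c1coc([C:1](=[O:8])[S:4][CH2:6][CH:3]=[CH2:2])c1` make and break, and how high is its barrier? The bond S4-C6 has to be made and the bond O8-C2 has to be broken. As drawn, from left to right, this step is a concerted [3,3] rearrangement of an O-allylic thiono compound to the S-allylic thiolo compound. In the reactant `[CH2:6]=[CH:3][CH2:2][O:8][C:1](=[S:4])c1ccco1`, C1 bears a furan ring, attached through the ring carbon next to the ring oxygen, a double bond to S4 and a single bond to O8. The allyl chain on O8 begins at the methylene carbon C2 and runs through the methine carbon C3 to the terminal methylene carbon C6, with a double bond between C3 and C6. S4 and C6 are the two ends of a chain of six atoms: S4, C1, O8, C2, C3 and C6. At the saddle point these six reacting atoms form a ring, in the boat shape. In the product `[CH2:2]=[CH:3][CH2:6][S:4][C:1](=[O:8])c1ccco1`, S4 carries the allyl chain through C6; C1-O8 rises to a double bond, S4-C1 drops to a single bond, C3-C6 drops to a single bond and C2-C3 rises to a double bond, which leaves C2 as the terminal methylene carbon. Geometries from B3LYP-D3(BJ)/def2-SVP; on them electronic energies in the gas phase, barriers from the reactant at its lowest located minimum. From B3LYP-D3(BJ)/def2-SVP to ωB97M-V/def2-TZVP this step's barrier goes from 28.9 kcal/mol to 33.5 kcal/mol: by +4.6 kcal/mol. That move has a median of +5.1 kcal/mol in its class (201 steps computed alike) and runs from +4.1 kcal/mol to +5.8 kcal/mol in eight of ten: this step lies inside that span. What carries over to a next step computed alike is the barrier at B3LYP-D3(BJ)/def2-SVP plus the class's median, with an allowance of 1.0 kcal/mol, as an estimate of the barrier at ωB97M-V/def2-TZVP: the sum lay that near in eight of ten or more of the steps counted. If nothing is added, this step's barrier at B3LYP-D3(BJ)/def2-SVP is 4.6 kcal/mol off the one at ωB97M-V/def2-TZVP; the class's median added gives a sum of 34.0 kcal/mol, 0.5 kcal/mol away: within the allowance. This step is itself among the 201 steps counted.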